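Start by reading the groups off the drawing: `CC/[N:8]=[C:9](\C)[CH-:3][N+:2]#[C:5]c1cc(F)cc(F)c1>>CC[n:8]1[c:9](C)[cH:3][n:2][c:5]1-c1cc(F)cc(F)c1`. The step drawn here, read from left to right, is a ring closure of a C-imidoyl nitrile ylide to an imidazole. Which groups sit on the two atoms that bond to each other? N8 carries an ethyl group, and C5 carries a phenyl ring with two fluorines, each meta to C5. What lies between those two atoms? Walk along the chain from N8 and you meet C9, which bears a methyl group and is double-bonded to N8. Then comes C3, which bears one hydrogen and a formal negative charge, then N2 with a formal positive charge, and then C5, triple-bonded to N2. These five atoms form an open chain in the reactant, with N8 and C5 at its two ends. What has to change? One bond forms, C5-N8, and it closes the chain. Which other bonds change in the drawing? With the product written in localised bonds, C9-N8 drops to a single bond, C3-C9 rises to a double bond, and C5-N2 goes from triple to double. And what is new in the product? You now have a five-membered ring with both formal charges gone, in which N8 bears three bonds to carbon and C5 joins N8, N2 and the fluorinated phenyl ring. Geometries from B3LYP-D3(BJ)/def2-SVP; on them electronic energies in the gas phase, barriers from the reactant at its lowest located minimum. 1.6 kcal/mol at B3LYP-D3(BJ)/def2-SVP, 2.8 kcal/mol at ωB97M-V/def2-TZVP: this step's barrier moves by +1.2 kcal/mol between the two. Among the 77 steps of its class computed alike the median move is -0.5 kcal/mol; between -1.1 kcal/mol and +1.0 kcal/mol lie eight of ten: this step lies over the upper end of that span. At -0.5 kcal/mol the class's median move adds little, so the allowance matters most; on a next step computed alike the B3LYP-D3(BJ)/def2-SVP barrier and the class's median together estimate the barrier that ωB97M-V/def2-TZVP would give, allowance 1.5 kcal/mol: among the steps counted the allowance covered eight of ten or more. Two distances for this step: 1.2 kcal/mol between its barriers at B3LYP-D3(BJ)/def2-SVP and at ωB97M-V/def2-TZVP as they stand, 1.7 kcal/mol once the median is added (1.1 kcal/mol): the latter is outside the allowance; on this step the median added makes the miss larger, not smaller. The 77 steps counted do not include this step.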